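Start with who sits where in `[CH:5]#[N+:7][CH2-:4].CS(=O)(=O)[C:2](C)=[CH2:9]>>CS(=O)(=O)[C@:2]1(C)[CH2:4][N:7]=[CH:5][CH2:9]1`. On the alkene, C2 carries two groups: a methyl group and the methylsulfonyl group, whose sulfur is bonded straight to C2 and bears two oxygens and a further methyl group of its own. C9, at the other end of the double bond, is a methylene end with two hydrogens and nothing else. The other partner, `[CH:5]#[N+:7][CH2-:4]`, has only hydrogens on its carbons. C5 has one hydrogen and is triple-bonded to N7. C4 has two hydrogens and is singly bonded to N7. As drawn, N7 bears the positive formal charge and C4 the negative one, and the partner as a whole is neutral. That gives a chain of three heavy atoms with two open ends, C5 and C4, facing an alkene with two ends, C9 and C2.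

The product says which end meets which. In `CS(=O)(=O)[C@:2]1(C)[CH2:4][N:7]=[CH:5][CH2:9]1`, C5 is joined to C9 and C4 is joined to C2, so the methylene end of the chain lands on the carbon with the two groups. Going round the five-membered ring, one meets C2, C4, N7, C5 and C9, and C9 links back to C2. Four carbons and one nitrogen make up the ring. The triple bond of the chain appears as the ring's only double bond, and both formal charges are gone. C2 has lost its double bond and now holds four different neighbours: the methyl group, the sulfur, C4 and C9. The methyl and methylsulfonyl groups stay on it, outside the ring, and the product is drawn as one configuration at that carbon. Two bonds form in this one step.

How high is the pass between the two sides?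

No structure was relaxed in a solvent: each number there rests on single points at the gas-phase geometries and is set against the gas phase; energies are electronic, at B3LYP-D3(BJ)/def2-SVP, the barrier counted from the complex of the two partners; 0.5 kcal/mol or less counts as about the same. For this step the calculation finds a barrier of 3.9 kcal/mol in the gas phase. Acetonitrile lowers the barrier by 0.1 kcal/mol in the conductor-like model and raises it by 0.4 kcal/mol in SMD: both count as about the same as in the gas phase. Toluene leaves the barrier unchanged to the tenth of a kcal/mol in the conductor-like model and raises it by 0.1 kcal/mol in SMD: both count as about the same as in the gas phase. In the conductor-like model the barrier comes out about the same in acetonitrile and in toluene: 0.1 kcal/mol apart. The charges are IAO charges. The labelled atoms are C4, N7 and C5 of the chain and C2 and C9 of the alkene: C5-C9 forms, C4-C2 forms, and C9-C2 drops to a single bond. The labelled atoms bear about as much charge, whatever its sign, at the transition state as at the reactant end of the path. Take 100 steps computed alike whose labelled atoms bear about as much charge, signs aside, at the transition state: acetonitrile in the conductor-like model lowers the barrier in 51 of them, leaves it about the same in 33 and raises it in 16; this step is among the 33 with about the same barrier; in SMD acetonitrile leaves this step's barrier about the same.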